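Bonds to make and break in `CO[C:9]1=[C:8](C2OCCO2)[C@H:1]2CC[C@@H:3]1[C:4]2=[O:6]>>CO[C:9]1=[CH:3]CC[CH:1]=[C:8]1C1OCCO1.[C-:4]#[O+:6]`: C1-C4 breaks, C3-C4 breaks, C1-C8 rises to a double bond, C9-C3 rises to a double bond, and C8-C9 drops to a single bond. As drawn, from left to right, this step is a cheletropic loss of carbon monoxide from a cyclic ketone to a diene.

The reactant `CO[C:9]1=[C:8](C2OCCO2)[C@H:1]2CC[C@@H:3]1[C:4]2=[O:6]` is a bicyclic ketone. Its bridgeheads are C1 and C3, each bearing one hydrogen, and three bridges join them: C4 alone, carrying the carbonyl oxygen O6; the alkene carbons C8 and C9; and two unlabelled methylene carbons. A six-membered ring runs through C1, C8, C9, C3 and the two methylenes, and C4 spans it. C9 is the alkene carbon bonded to C3 and bears a methoxy group. C8 is the alkene carbon bonded to C1 and bears a dioxolane ring, five-membered with two oxygens, attached through the ring carbon between those oxygens. Neither group has a bond among those that change, and the same goes for the two methylenes. C4 carries no hydrogen: its neighbours are C1, C3 and O6. Both bridgeheads are stereocentres as drawn.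

What leaves is C4 with O6: `[C-:4]#[O+:6]`, carbon monoxide, with C4-O6 drawn as a triple bond, a formal negative charge on C4 and a formal positive charge on O6. What stays is `CO[C:9]1=[CH:3]CC[CH:1]=[C:8]1C1OCCO1`, a single six-membered ring with its two double bonds joined through C8-C9. C1 and C3 each keep one hydrogen and are no longer stereocentres.

Counted from the reactant at its lowest located minimum: electronic energies, gas phase, geometries from B3LYP-D3(BJ)/def2-SVP throughout. This step's barrier reads 35.4 kcal/mol at M06-2X/def2-TZVP and 38.3 kcal/mol at ωB97M-V/def2-TZVP, a move by +2.9 kcal/mol. That move has a median of +2.4 kcal/mol in its class (378 steps computed alike) and runs from +2.0 kcal/mol to +2.7 kcal/mol in eight of ten: this step lies over the upper end of that span. Add the class's median to a barrier at M06-2X/def2-TZVP: in eight of ten or more of these steps the sum lay within 0.4 kcal/mol of the barrier at ωB97M-V/def2-TZVP; on a next step of the class allow for as much. For this step the sum did not come within the allowance: 37.8 kcal/mol, 0.5 kcal/mol from its barrier at ωB97M-V/def2-TZVP.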